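`C=C/[C:4](C(C)C)=[CH:5]\[CH:2]=[CH:8]/[CH3:3]`

Look at the chain as drawn. C4 carries a vinyl group and an isopropyl group, its neighbour C5 bears a hydrogen, and at the far end C3 is a methyl carbon on C8. Here is the step: `C=C/[C:4](C(C)C)=[CH:5]\[CH:2]=[CH:8]/[CH3:3]>>C=C[C@@H:4](C(C)C)/[CH:5]=[CH:2]\[CH:8]=[CH2:3]`

As drawn, from left to right, this step is a [1,5]-sigmatropic hydrogen shift.

What has to change? H3-C3 breaks and H3-C4 forms. C5-C4 drops to a single bond and C8-C2 drops to a single bond. C3-C8 rises to a double bond and C2-C5 rises to a double bond.

What height should you expect from the structures alone? The forecaster reasoned that a strong carbon-hydrogen bond would have to be partly broken during the shift and that the new one would then be only partly formed. The forecaster judged C4 to be harder for the hydrogen to approach with its two substituents. It expected the vinyl group to delocalize the developing electron density. It expected no conformational penalty from the cis geometry of the reactant. The forecaster concluded that these substituents should change the barrier only slightly.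

And the energy of the product? The forecaster argued that conjugation of one double bond would be lost. It expected the alkenes to end up less substituted and both changes to cost energy. It thought that some relief around the former methyl group might compensate in part. The forecaster concluded that the product should lie above the reactant.

Now to the calculation. Unless something else is named, an energy here is an electronic energy at ωB97M-V/def2-TZVP on geometries from B3LYP-D3(BJ)/def2-SVP in the gas phase and a barrier is counted from the reactant at its lowest located minimum. For the saddle point of this shift the calculation gives a barrier that comes to 42.4 kcal/mol above the reactant at its lowest located minimum, in electronic energy at ωB97M-V/def2-TZVP//B3LYP-D3(BJ)/def2-SVP in the gas phase. On the height of the climb, the blind forecast of 36.0 kcal/mol for the barrier in electronic energy above the reactant at its lowest located minimum at ωB97M-V/def2-TZVP//B3LYP-D3(BJ)/def2-SVP in the gas phase came out 6.4 kcal/mol too low.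

That is one number of several. What happens when you leave the bare electronic energy? With zero-point energy you get a barrier that comes to 39.0 kcal/mol above the reactant at its lowest located minimum, in electronic energy with zero-point energy at ωB97M-V/def2-TZVP//B3LYP-D3(BJ)/def2-SVP in the gas phase. Taken as enthalpy, the saddle point shows a barrier that comes to 38.2 kcal/mol above the reactant at its lowest located minimum, in enthalpy at ωB97M-V/def2-TZVP//B3LYP-D3(BJ)/def2-SVP in the gas phase.

The free energy of activation is the free-energy difference between the saddle point and the reactant, the quantity that enters the rate of a step. The harmonic treatment gives a barrier that comes to 40.2 kcal/mol above the reactant at its lowest located minimum, in free energy (harmonic, 1 atm) at ωB97M-V/def2-TZVP//B3LYP-D3(BJ)/def2-SVP in the gas phase, and the other standard state gives a barrier that comes to 40.2 kcal/mol above the reactant at its lowest located minimum, in free energy (harmonic, 1 M) at ωB97M-V/def2-TZVP//B3LYP-D3(BJ)/def2-SVP in the gas phase. Low modes treated after Grimme give a barrier that comes to 40.0 kcal/mol above the reactant at its lowest located minimum, in free energy (low modes after Grimme, 1 atm) at ωB97M-V/def2-TZVP//B3LYP-D3(BJ)/def2-SVP in the gas phase, and the other standard state gives a barrier that comes to 40.0 kcal/mol above the reactant at its lowest located minimum, in free energy (low modes after Grimme, 1 M) at ωB97M-V/def2-TZVP//B3LYP-D3(BJ)/def2-SVP in the gas phase.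

Now keep the geometries and change the level. The barrier in electronic energy above the reactant at its lowest located minimum in the gas phase, always with the saddle point and the minima on both sides as optimised at B3LYP-D3(BJ)/def2-SVP, comes to 40.7 kcal/mol at B3LYP-D3(BJ)/def2-SVP, 42.1 kcal/mol at M06-2X/6-311+G(d,p), 41.2 kcal/mol at ωB97X-D/def2-SVP and 42.4 kcal/mol at ωB97M-V/def2-TZVP. With B3LYP-D3(BJ)/def2-SVP as the reference, M06-2X/6-311+G(d,p)//B3LYP-D3(BJ)/def2-SVP gives a barrier, counted from the reactant at its lowest located minimum, that is 1.4 kcal/mol higher, in electronic energy in the gas phase. With B3LYP-D3(BJ)/def2-SVP as the reference, ωB97X-D/def2-SVP//B3LYP-D3(BJ)/def2-SVP moves the barrier, counted from the reactant at its lowest located minimum, by no more than 0.5 kcal/mol, in electronic energy in the gas phase: the two values count as about the same.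

Where does the step lead? You get a 4.5 kcal/mol reaction energy between the reactant and the product, each at its lowest located minimum, in electronic energy at ωB97M-V/def2-TZVP//B3LYP-D3(BJ)/def2-SVP in the gas phase. The path itself has a 2.8 kcal/mol reaction energy between the minima at the two ends of the path, in electronic energy at ωB97M-V/def2-TZVP//B3LYP-D3(BJ)/def2-SVP in the gas phase. The geometry's own level gives a 4.3 kcal/mol reaction energy between the minima at the two ends of the path, in electronic energy at B3LYP-D3(BJ)/def2-SVP in the gas phase. The blind forecast of 4.0 kcal/mol for the reaction energy in electronic energy between the reactant and the product, each at its lowest located minimum at ωB97M-V/def2-TZVP//B3LYP-D3(BJ)/def2-SVP in the gas phase came out 0.5 kcal/mol too low, which counts as a hit.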